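A: Take `CS[C:6](=[S:3])[O:4][C@H:8](C(F)(F)F)[CH2:5][N+](=O)[O-]>>CS[C:6]([SH:3])=[O:4].O=[N+]([O-])/[CH:5]=[CH:8]\C(F)(F)F`. H5-S3 forms, while H5-C5 and C8-O4 break.

B: And the rest of the skeleton, as drawn?

A: C5-C8 rises to a double bond, O4-C6 rises to a double bond, and C6-S3 drops to a single bond. The hydrogen H5 passes from C5, which carries the nitro group, to S3. O4 parts from C8, which carries the trifluoromethyl group. The methylthio group stays on C6, and the two products are `CSC(=O)S` and the alkene `O=[N+]([O-])/C=C\C(F)(F)F`.

A: The step drawn here, read from left to right, is a Chugaev elimination.

B: Where does the saddle point come from?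

A: The saddle point and the minima on both sides were optimised at B3LYP-D3(BJ)/def2-SVP, and every other level is a single point on those geometries. At the saddle point, the reacting atoms H5, S3, C6, O4, C8 and C5 form a ring of six atoms.

B: Then what is open? How high is the barrier at the level of the geometry? What do the other levels give for this one saddle point? How large is each shift?

A: We start with the convention: here the level is B3LYP-D3(BJ)/def2-SVP in the gas phase, energies are told in electronic energy and a barrier is measured from the reactant at its lowest located minimum, save where something else is named. The optimised structures give a barrier that comes to 42.2 kcal/mol above the reactant at its lowest located minimum, in electronic energy at B3LYP-D3(BJ)/def2-SVP in the gas phase.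

B: And the single points?

A: One single point yields a barrier that comes to 43.8 kcal/mol above the reactant at its lowest located minimum, in electronic energy at B3LYP/6-31G(d)//B3LYP-D3(BJ)/def2-SVP in the gas phase. The other yields a barrier that comes to 41.0 kcal/mol above the reactant at its lowest located minimum, in electronic energy at B3LYP-D3(BJ)/def2-TZVP//B3LYP-D3(BJ)/def2-SVP in the gas phase.

B: Now the two sides of the step. What separates them?

A: The optimised minima give a 21.5 kcal/mol reaction energy between the separate, relaxed molecules of the two sides, in electronic energy at B3LYP-D3(BJ)/def2-SVP in the gas phase. The matching single points yield a 15.6 kcal/mol reaction energy between the separate, relaxed molecules of the two sides, in electronic energy at B3LYP/6-31G(d)//B3LYP-D3(BJ)/def2-SVP in the gas phase. The remaining one comes to a 14.3 kcal/mol reaction energy between the separate, relaxed molecules of the two sides, in electronic energy at B3LYP-D3(BJ)/def2-TZVP//B3LYP-D3(BJ)/def2-SVP in the gas phase.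

B: Back to the barrier. What is the shift for the single point you named first?

A: In electronic energy in the gas phase, the change from B3LYP-D3(BJ)/def2-SVP to B3LYP/6-31G(d)//B3LYP-D3(BJ)/def2-SVP raises the barrier, counted from the reactant at its lowest located minimum, by 1.6 kcal/mol.

B: And for the other one?

A: In electronic energy in the gas phase, the change from B3LYP-D3(BJ)/def2-SVP to B3LYP-D3(BJ)/def2-TZVP//B3LYP-D3(BJ)/def2-SVP lowers the barrier, counted from the reactant at its lowest located minimum, by 1.2 kcal/mol.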